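`[RhH2+:5]<-1<-2(<-[P:4](c3ccccc3)(c3ccccc3)CC[P:6]2(c2ccccc2)c2ccccc2)(<-[CH2:3]=[CH:2]1[C@H]1N(C(=O)OC)c2ccc(Br)cc2C(=O)C1)<-[OH]C>>[RhH+:5]<-1(<-[P:6](c2ccccc2)(CC[P:4]1(c1ccccc1)c1ccccc1)c1ccccc1)([C@@H:2]([CH3:3])[C@H]1N(c2c(C(=O)C1)cc(Br)cc2)C(=O)OC)<-[OH]C` Begin at the bromine on the benzene ring, go round the fused ring past the ketone to the nitrogen that carries a methyl carbamate, step to the ring carbon beside that nitrogen, and follow its vinyl group, C2 and then C3, up to Rh5, where the walk ends. A neural network potential named OrbMol v2 produced structures and energies. Before reading on, a word on the drawing. An arrow in the drawing marks a ligand atom that lends electrons to the metal, and neighbouring carbons with arrows are held side-on as one unit. The ligands of Rh5 at the start include bis(diphenylphosphino)ethane and methanol. Beside them on Rh5 sit H5 and a second hydrogen. The system bears one positive charge in all, and no counterion was included. What happens here is an insertion of an alkene into one rhodium-hydrogen bond of a cationic dihydride. C3-H5 forms, and Rh5-H5 and Rh5-C3 pass into an agostic contact. This is a single step of the cycle, from a complex taken as already formed. One arrangement of the ligands was computed.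

The drawing leaves some questions open. Must the alkene swing round before H5 can move? At the start the alkene is already lined up with the bond from Rh5 to H5. Where does H5 come to rest? The drawing leaves it out, but at the end H5 and C3 are still held by Rh5, an agostic contact. How does the metal let go of H5 and C3 along the way? Rh5-H5 passes from 1.57 Å at the outset to 1.62 Å at the top and to 1.84 Å at the finish. At the outset Rh5-C3 is 2.27 Å, at the top 2.24 Å, at the finish 2.32 Å. What path does H5 take between metal and carbon? The angle Rh5-H5-C3 reads about 90° at the top, against 71° at the outset and 97° at the finish. What happens to the alkene bond itself? C2-C3 goes from 1.37 Å through 1.42 Å at the top to 1.49 Å. And how does C2 settle on the metal? At the top Rh5-C2 is 2.15 Å, at the finish 2.06 Å. What do the phosphorus atoms do meanwhile? At the top Rh5-P6 stands at 2.33 Å; it is 2.38 Å at the outset and 2.24 Å at the finish. At the top Rh5-P4 measures 2.31 Å; it is 2.26 Å at the outset and 2.36 Å at the finish. How long is the new bond? C3-H5 is 1.19 Å at the finish. No length is given for C3-H5 at the saddle, where the method is less sure.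

Now for the energies. OrbMol v2 approximates ωB97M-V/def2-TZVPD, and a small network taught at that level on like steps corrected the electronic energies. Electronic energies include no zero-point energy, and a hydrogen moves in this step. Barriers start from the starting minimum, in gas-phase electronic energy. Getting H5 across takes a barrier that comes to 4.7 kcal/mol. The path started from a single starting conformer. The end lies at -0.6 kcal/mol against the start, which counts as level.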